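Notes to self on the formamide plus enamine step. Start with what is drawn. The enamine is `C/[CH:8]=[CH:7]\N`: C7 carries the amino group, C8 carries the methyl group, and the two are joined by the double bond. The formamide is `N[CH:5]=O`: C5 carries the carbonyl oxygen, an amino group and H5. The product is `C[CH:8]([C:5](N)=O)[CH2:7]N`. Reading across the arrow, C8-C5 forms, C7-H5 forms and C5-H5 breaks, while C7-C8 drops to a single bond. At the saddle point the reacting atoms C5, H5, C7 and C8 make a ring of four atoms.

What would one expect from the structures alone? The forecaster reasoned that the amino group on C7 pushes electron density onto C8, so that C8 should be the nucleophilic end. It reasoned that C5 should be the electrophilic partner, being a carbonyl carbon. The forecaster expected C8 to attack C5 at the start, with negative charge going to the oxygen and C7 turning iminium-like. Only then would H5 slide across as a hydride onto C7, in the forecaster's view. From this the forecaster concluded that C8-C5 would change before C7-H5 and that the path would run in two stages through its single saddle point. On the height, the forecaster thought that a four-centre addition should be costly by nature. It reasoned that the polarisation of both partners would bring the cost down, and that the amide's reluctance to pyramidalise at C5 would give part of that back. The forecaster judged that the carbon-carbon bond should be largely made and the hydrogen shift only starting at the saddle point, so it expected a central transition state overall.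

Now the calculation. Conventions, so I do not forget them: barriers are counted from the complex of the two partners; unless something else is named they are given in electronic energy, in the gas phase, at B3LYP-D3(BJ)/def2-SVP. Also, by bond order is meant the Wiberg bond order in the IAO basis, by charge the IAO charge.

Walk the path from the reactant end and watch the three bonds around C5 and H5. Near the start of the stretch the thing to check is where H5 sits relative to its two carbons. 26% into the stretch of the path in which the bonds change, the electronic energy at B3LYP-D3(BJ)/def2-SVP in the gas phase stands at 42.4 kcal/mol above the complex of the two partners; C7-H5 is 2.23 Å long (bond order 0.00), C8-C5 is 1.93 Å long (0.35), C5-H5 is 1.13 Å long (0.87).

Next question: where is the top, and how high? For the location, the transition state lies at 64% of the stretch of the path in which the bonds change. The climb comes out as a barrier in electronic energy above the complex of the two partners at B3LYP-D3(BJ)/def2-SVP in the gas phase that comes to 65.6 kcal/mol. A single point on the same geometry yields a barrier in electronic energy above the complex of the two partners at ωB97M-V/def2-TZVP//B3LYP-D3(BJ)/def2-SVP in the gas phase that comes to 65.1 kcal/mol. Height check: the blind forecast of 38.0 kcal/mol for the barrier in electronic energy above the complex of the two partners at B3LYP-D3(BJ)/def2-SVP in the gas phase came out 27.6 kcal/mol too low. About the position, the blind forecast that the transition state would be central holds: judged by how far the bond changes have come, the transition state is central.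

What does the four-atom ring look like at the top? In the optimised saddle point, at the transition state, C7-H5 is less advanced than C8-C5, and C8-C5 is further along than C5-H5 at the transition state.

Then the product end. Look again at H5 and at which carbon it now belongs to. 97% into the stretch of the path in which the bonds change, the electronic energy at B3LYP-D3(BJ)/def2-SVP in the gas phase stands at 27.7 kcal/mol above the complex of the two partners; C7-H5 is 1.19 Å long (bond order 0.85), C8-C5 is 1.57 Å long (0.91), C5-H5 is 1.84 Å long (0.06).

Do the bonds change one after the other? The midpoints help here: C8-C5 is half changed at 37% of the stretch of the path in which the bonds change, whereas C7-H5 is half changed at 78% of that stretch. Now the sequence. The blind forecast that C8-C5 would change before C7-H5 along the path holds: along the path C8-C5 changes before C7-H5. Last item, the profile of the path as a whole: the forecast that the path would run in two stages does not hold: the path runs in one stage.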